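How high a barrier stands between this open cation and a closed ring? Here is the step as drawn: `[OH+]=C([CH:5]=[CH2:7])/[C:9](Cl)=[CH:8]/F>>OC1=[C:9](Cl)[C@@H:8](F)[CH2:7][CH+:5]1`. The step drawn here, read from left to right, is a Nazarov cyclisation.

Start with the left side, and you will see one central carbon double-bonded to a protonated oxygen, with two arms attached. One arm is a vinyl group, C5 double-bonded to the terminal C7. In the other arm, C9 carries chlorine and is double-bonded to C8, which carries fluorine and a hydrogen. What has to change? C7-C8 forms, joining the ends of the two arms. The product is a five-membered ring. C7-C5 drops to a single bond, and C9-C8 drops to a single bond. The central carbon's bond to oxygen also drops to a single bond, and its bond to C9 rises to a double bond. Now follow the formal positive charge: it sits on oxygen on the left and on C5 on the right.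

You now have three questions. What do the two ends bring to the new bond? How far has each bond travelled at the saddle point? And what does the whole change cost?

By bond order is meant the Wiberg bond order in the IAO basis, by charge the IAO charge, at B3LYP-D3(BJ)/def2-SVP. Take the two ends: the calculation has C7 with a charge of -0.16 e at the reactant end of the path, beside C8 with a charge of 0.28 e. At the saddle point you find C7 with a charge of -0.20 e at the transition state, beside C8 with a charge of 0.24 e.

What about the geometry? The optimised structure has C7-C8 at 2.12 Å, beside C7-C8 at 1.54 Å at the product end of the path. And the bonding at the saddle point? There you can read C7-C8 with a bond order of 0.40 at the transition state, alongside C7-C5 with a bond order of 1.45 and C9-C8 with a bond order of 1.28. C7-C8 has made 40% of its change in bond order. This is a central transition state. Is anything hiding along the way? The path has a single stage.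

Now for the opening question. Barriers are counted from the minimum at the reactant end of the path; unless something else is named they are given in electronic energy, in the gas phase, at ωB97M-V/def2-TZVP//B3LYP-D3(BJ)/def2-SVP. The climb from the open cation comes out as a 16.3 kcal/mol barrier in electronic energy above the minimum at the reactant end of the path at ωB97M-V/def2-TZVP//B3LYP-D3(BJ)/def2-SVP in the gas phase. What happens to it in a polar continuum? Going from the gas phase to the SMD (solvation model based on density) continuum model of acetonitrile at B3LYP-D3(BJ)/def2-SVP, in electronic energy, lowers the barrier, counted from the reactant at its lowest located minimum, by 3.3 kcal/mol.

And where does the step end? The ring closure finishes with a -4.3 kcal/mol reaction energy in electronic energy between the minima at the two ends of the path at ωB97M-V/def2-TZVP//B3LYP-D3(BJ)/def2-SVP in the gas phase.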